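Look at the two bonds that have to be made in `[CH:6]#[N+:1][CH2-:4].c1cc(C[C:9]#[CH:5])co1>>c1cc(C[C:9]2=[CH:5][CH2:4][N:1]=[CH:6]2)co1`: C6-C9 and C4-C5. As drawn, from left to right, this step is a 1,3-dipolar cycloaddition of a nitrile ylide to an alkyne.

What can you read off the drawing? C4 is the methylene end of the ylide, C6 is its other carbon end, and N1 stands between them. C5 is the terminal carbon of the alkyne, and C9 is the alkyne carbon that carries the methylene link to the furan ring. C9-C5 and N1-C6 are each drawn triple on the left and double on the right. As drawn, no bond breaks. The product carries a new five-membered ring with one nitrogen in it.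

Where does the saddle point come from? The calculation optimised it, and the minima on both sides, at B3LYP-D3(BJ)/def2-SVP in the gas phase. Every other level you meet here is a single point on those geometries. Two questions are open. How high is the barrier at each level? And how far does each value stand from the value at the geometry's own level?

What follows is electronic energy at B3LYP-D3(BJ)/def2-SVP in the gas phase, with each barrier counted from the separated molecules, wherever nothing else is named. The saddle point carries a 6.2 kcal/mol barrier at B3LYP-D3(BJ)/def2-SVP in the gas phase, in electronic energy, above the separated molecules. The step as a whole comes with a -92.7 kcal/mol reaction energy at B3LYP-D3(BJ)/def2-SVP in the gas phase, in electronic energy, between the separate, relaxed molecules of the two sides.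

Now take the levels family by family, going by their names, and one basis set after another inside each family. The family of the geometry's own level has two further members. The first of them brings a 4.7 kcal/mol barrier at B3LYP-D3(BJ)/6-31G(d)//B3LYP-D3(BJ)/def2-SVP in the gas phase, in electronic energy, above the separated molecules. For the step as a whole you get a -96.9 kcal/mol reaction energy at B3LYP-D3(BJ)/6-31G(d)//B3LYP-D3(BJ)/def2-SVP in the gas phase, in electronic energy, between the separate, relaxed molecules of the two sides. Set against B3LYP-D3(BJ)/def2-SVP, B3LYP-D3(BJ)/6-31G(d)//B3LYP-D3(BJ)/def2-SVP lowers the barrier, counted from the separated molecules, by 1.5 kcal/mol; both barriers are in electronic energy in the gas phase.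

And the second member? Here the saddle point carries a 7.8 kcal/mol barrier at B3LYP-D3(BJ)/def2-TZVP//B3LYP-D3(BJ)/def2-SVP in the gas phase, in electronic energy, above the separated molecules. Across the whole step the figure is a -87.5 kcal/mol reaction energy at B3LYP-D3(BJ)/def2-TZVP//B3LYP-D3(BJ)/def2-SVP in the gas phase, in electronic energy, between the separate, relaxed molecules of the two sides. Set against B3LYP-D3(BJ)/def2-SVP, B3LYP-D3(BJ)/def2-TZVP//B3LYP-D3(BJ)/def2-SVP raises the barrier, counted from the separated molecules, by 1.6 kcal/mol; both barriers are in electronic energy in the gas phase.

The next family has two members as well. Its first gives a 6.5 kcal/mol barrier at M06-2X/6-31G(d)//B3LYP-D3(BJ)/def2-SVP in the gas phase, in electronic energy, above the separated molecules. For the step as a whole you find a -99.2 kcal/mol reaction energy at M06-2X/6-31G(d)//B3LYP-D3(BJ)/def2-SVP in the gas phase, in electronic energy, between the separate, relaxed molecules of the two sides. Set against B3LYP-D3(BJ)/def2-SVP, M06-2X/6-31G(d)//B3LYP-D3(BJ)/def2-SVP moves the barrier, counted from the separated molecules, by 0.3 kcal/mol: the two values count as about the same; both barriers are in electronic energy in the gas phase.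

What about its second member? You read a 7.6 kcal/mol barrier at M06-2X/6-311+G(d,p)//B3LYP-D3(BJ)/def2-SVP in the gas phase, in electronic energy, above the separated molecules. Across the whole step there stands a -93.1 kcal/mol reaction energy at M06-2X/6-311+G(d,p)//B3LYP-D3(BJ)/def2-SVP in the gas phase, in electronic energy, between the separate, relaxed molecules of the two sides. Set against B3LYP-D3(BJ)/def2-SVP, M06-2X/6-311+G(d,p)//B3LYP-D3(BJ)/def2-SVP raises the barrier, counted from the separated molecules, by 1.4 kcal/mol; both barriers are in electronic energy in the gas phase.

One family remains, with one member. It gives a 5.2 kcal/mol barrier at PBE0-D3(BJ)/def2-SVP//B3LYP-D3(BJ)/def2-SVP in the gas phase, in electronic energy, above the separated molecules. For the step as a whole it gives a -103.6 kcal/mol reaction energy at PBE0-D3(BJ)/def2-SVP//B3LYP-D3(BJ)/def2-SVP in the gas phase, in electronic energy, between the separate, relaxed molecules of the two sides. Set against B3LYP-D3(BJ)/def2-SVP, PBE0-D3(BJ)/def2-SVP//B3LYP-D3(BJ)/def2-SVP moves the barrier, counted from the separated molecules, by 1.0 kcal/mol: the two values count as about the same; both barriers are in electronic energy in the gas phase.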